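The sulfine `CC(C)/[CH:5]=[S+:8]/[O-:3]` and the alkyne `FC(F)C[C:9]#[CH:4]` can join in two ways, and both ways start from these same two molecules. In the sulfine, C5 carries an isopropyl group and one hydrogen and is doubly bonded to S8. S8 bears a formal positive charge and holds O3, which bears a formal negative charge. In the alkyne, C4 is the terminal carbon with its hydrogen, and C9 carries the difluoroethyl group. C5 and O3 have to meet the two ends of the triple bond, and there are two ways to match them.

One matching is drawn as `CC(C)/[CH:5]=[S+:8]/[O-:3].FC(F)C[C:9]#[CH:4]>>CC(C)[C@@H:5]1[S:8][O:3][CH:4]=[C:9]1CC(F)F`. Here C5-C9 forms and O3-C4 forms, and the substituted alkyne carbon C9 ends up bonded to carbon. The substituted carbon at carbon path: this sulfine has two forms, and this step starts from the one with the larger group on carbon across from the oxygen; its barrier and reaction energy count from that form alone.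

The other matching is drawn as `CC(C)/[CH:5]=[S+:8]/[O-:3].FC(F)C[C:9]#[CH:4]>>CC(C)[C@H:5]1[S:8][O:3][C:9](CC(F)F)=[CH:4]1`. Here C5-C4 forms and O3-C9 forms, and C9 ends up bonded to oxygen. The substituted carbon at oxygen path: this sulfine has two forms, and this step starts from the one with the larger group on carbon across from the oxygen; its barrier and reaction energy count from that form alone.

The two products, `CC(C)[C@@H:5]1[S:8][O:3][CH:4]=[C:9]1CC(F)F` and `CC(C)[C@@H:5]1[CH:4]=[C:9](CC(F)F)[O:3][S:8]1`, are both rings of five atoms, built from C5, S8, O3 and the two alkyne carbons. In each of them C5-S8 drops to a single bond, and the triple bond between C4 and C9 appears as a ring double bond. Sulfur stays bonded to C5 and O3 in both rings, and the hydrogen on C4 stays where it is. What differs is the place of the difluoroethyl group: on the ring carbon bonded to C5 in one product, on the ring carbon bonded to O3 in the other.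

Three questions are open. How far has each new bond come at each transition state? What barrier does each path have from the shared starting point? And what differs in the charges at the two transition states?

At each transition state the reacting atoms form a ring of five atoms. Throughout, the charges are IAO charges and the bond orders are of Wiberg's kind, in the IAO basis, at B3LYP-D3(BJ)/def2-SVP. Take the path that joins C5 to C9: which of its two new bonds has come further? In the optimised structure, C5-C9 has made 32% of its change in bond order at the transition state of the substituted carbon at carbon path, and O3-C4 has made 28% of its change in bond order. Read as a pair, at the transition state of the substituted carbon at carbon path, C5-C9 and O3-C4 are about equally far along. The same question goes to the path that joins C5 to C4, where C5-C4 has made 38% of its change in bond order at the transition state of the substituted carbon at oxygen path, and O3-C9 has made 22% of its change in bond order. For this pair, C5-C4 is further along than O3-C9 at the transition state of the substituted carbon at oxygen path. As for where the saddle points stand along the way, the transition state is early in both paths.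

Now the height of each saddle point. On the energies, the setting, unless another is named: electronic energy, ωB97M-V/def2-TZVP//B3LYP-D3(BJ)/def2-SVP, the gas phase, with a barrier measured from the separated molecules. Across the fork, from the substituted carbon at carbon path to the substituted carbon at oxygen path the barrier in electronic energy above the separated molecules at ωB97M-V/def2-TZVP//B3LYP-D3(BJ)/def2-SVP in the gas phase goes down by 3.7 kcal/mol, from 22.6 kcal/mol to 18.9 kcal/mol. With these two barriers in the text, the substituted carbon at oxygen path is favoured over the substituted carbon at carbon path, of the paths computed. A second pair of barriers comes from the method used for the geometries, where the barrier in electronic energy above the separated molecules at B3LYP-D3(BJ)/def2-SVP in the gas phase on the substituted carbon at carbon path, 11.8 kcal/mol, is higher than that on the substituted carbon at oxygen path, 7.8 kcal/mol. For the two ring products, the reaction energy in electronic energy between the separate, relaxed molecules of the two sides at ωB97M-V/def2-TZVP//B3LYP-D3(BJ)/def2-SVP in the gas phase on the substituted carbon at carbon path, -53.5 kcal/mol, is higher than that on the substituted carbon at oxygen path, -55.3 kcal/mol.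

That leaves the charges on the reacting atoms at the two saddle points. Each transition state has its two alkyne carbons, and one of them shows C9 with a charge of -0.09 e at the transition state of the substituted carbon at carbon path beside C4 with a charge of -0.12 e. The other shows C4 with a charge of -0.24 e at the transition state of the substituted carbon at oxygen path beside C9 with a charge of 0.05 e. At the sulfine carbon, the charge on C5 at the transition state of the substituted carbon at carbon path, -0.28 e, is more negative than that at the transition state of the substituted carbon at oxygen path, -0.25 e. At the sulfine oxygen, the charge on O3 at the transition state of the substituted carbon at oxygen path, -0.76 e, is more negative than that at the transition state of the substituted carbon at carbon path, -0.69 e. Does the charge on O3 at the transition state go along with the barrier in this pair?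

In this pair the lower barrier in electronic energy above the separated molecules at ωB97M-V/def2-TZVP//B3LYP-D3(BJ)/def2-SVP in the gas phase goes with the more negative charge on O3 at the transition state.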